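The first thought on seeing the structures goes to the nitrogen on sulfur: `CC[S@:1]([CH2:5][CH3:4])=[N:7]C(=O)c1ccoc1>>[CH2:4]=[CH2:5].CC[S:1][NH:7]C(=O)c1ccoc1`. The step drawn here, read from left to right, is a syn elimination of a sulfilimine over five centres, the nitrogen taking the beta hydrogen, giving an alkene and a sulfenamide. On the left, S1 carries two ethyl groups and N7, and N7 carries an acyl group whose carbonyl carbon is joined to a furan ring. H4 sits on C4, the carbon next to C5, and C5 is bonded to S1. The H4-N7 bond forms, while H4-C4 and C5-S1 break, C4-C5 rises to a double bond, and S1-N7 drops to a single bond. The right side holds two species: the alkene made from C4 and C5, and the sulfenamide in which S1 keeps its remaining ethyl group and N7 now bears the former H4.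

The forecaster reasoned that N7 would serve as the internal base and would pull H4 off C4 as C5-S1 came apart. The forecaster reasoned that the acyl group would delocalise the nitrogen lone pair and would make N7 a weaker base. The forecaster argued that this would slow the hydrogen transfer somewhat. The forecaster thought the sulfur-nitrogen bond weaker and longer than a sulfur-oxygen bond. It reasoned that sulfur would tolerate the developing sulfenamide character, and it judged the carbon-sulfur cleavage comparatively easy. An unactivated beta hydrogen on a simple ethyl group should give no extra stabilisation to the forming double bond. The forecaster concluded that these effects would balance at a barrier somewhat below that of a sulfoxide elimination. For the geometry the forecaster assumed a roughly synchronous shift of the bonds. C5-S1 and H4-C4 should both be clearly stretched beyond their normal lengths at the saddle point. The forecaster reasoned that both breaking bonds would stand roughly at the midpoint of their change and that the new double bond would be only partly developed. The forecaster concluded that the transition state would be central.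

The energies come next. The level is ωB97M-V/def2-TZVP//B3LYP-D3(BJ)/def2-SVP in the gas phase, the energies are given in electronic energy and a barrier is counted from the minimum at the reactant end of the path, unless something else is named. Level after level on the same structures (the saddle point and the minima on both sides, from B3LYP-D3(BJ)/def2-SVP), the barrier in electronic energy above the minimum at the reactant end of the path in the gas phase reads 25.6 kcal/mol at B3LYP-D3(BJ)/def2-SVP, 29.9 kcal/mol at B3LYP-D3(BJ)/def2-TZVP, 32.7 kcal/mol at M06-2X/6-31G(d), 27.4 kcal/mol at PBE0-D3(BJ)/def2-SVP and 35.8 kcal/mol at ωB97M-V/def2-TZVP. The blind forecast of 27.0 kcal/mol for the barrier in electronic energy above the minimum at the reactant end of the path at ωB97M-V/def2-TZVP//B3LYP-D3(BJ)/def2-SVP in the gas phase lies 8.8 kcal/mol under the calculated value. Between the two ends of the step the calculation places a reaction energy that comes to 1.7 kcal/mol between the minima at the two ends of the path, in electronic energy at ωB97M-V/def2-TZVP//B3LYP-D3(BJ)/def2-SVP in the gas phase.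

The geometry begins with the bond that gives up the hydrogen. The optimised structures have H4-C4 at 1.10 Å at the reactant end of the path and H4-C4 at 1.31 Å at the transition state. The forecast of 1.35 Å for H4-C4 is 0.04 Å longer than the calculated value and counts as a hit. Between carbon and sulfur the same structures have C5-S1 at 1.85 Å at the reactant end of the path and C5-S1 at 2.40 Å at the transition state. The forecast of 2.25 Å for C5-S1 is 0.15 Å shorter than the calculated value and counts as a hit. The hydrogen's new partner stands at H4-N7 at 1.39 Å, and the path ends with H4-N7 at 1.02 Å at the product end of the path.

How far each bond has come is a matter of electron count. By bond order is meant the Wiberg bond order in the IAO basis, by charge the IAO charge, at B3LYP-D3(BJ)/def2-SVP. The saddle point carries H4-N7 with a bond order of 0.39 at the transition state, H4-C4 with a bond order of 0.51 and C5-S1 with a bond order of 0.44. Alongside these stands C4-C5 with a bond order of 1.37. Sulfur carries 0.85 e on S1 at the reactant end of the path and then 0.52 e on S1 at the transition state. Nitrogen carries -0.70 e on N7 at the reactant end of the path and then -0.56 e on N7 at the transition state. H4-N7 stands at 44% of its change in bond order, and H4-C4 stands at 47% of its change in bond order. C5-S1 stands at 51% of its change in bond order, and the three forming and breaking bonds have made 47% of their change in bond order on average. The same structure has a synchronicity of 0.96 at the transition state. The path has a single stage. The blind forecast that the transition state would be central holds: the saddle point is central.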